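Step to keep in mind, `C=C1[CH-:5][C@@H:7](O)[N+:3]1=C>>C=C(/[CH:5]=[CH:7]/O)[N:3]=C`: on the left, C7 carries a hydroxyl group and one hydrogen, C5 next to it carries one hydrogen and the formal negative charge, and N3 carries the formal positive charge and a doubly bonded methylene group. What changes in this step is this: a carbon-nitrogen bond breaks and a carbon-carbon single bond becomes a double bond; the class of this step holds steps that start from one molecule, taken from a public data set and computed anew, that share one pattern of such changes with it. The class takes in which changing bonds share an atom and leaves out all else in a structure; in size the members go up to 10 non-hydrogen atoms. The reactant is neutral overall, with a four-membered ring made of one nitrogen and three carbons. Inside that ring, C7 is bonded to N3 and to C5, and C5 is bonded to the unlabelled ring carbon, which bears an exocyclic methylene group and is also bonded to N3. C7 is the one stereocentre in the drawing. In the step, C7-N3 breaks and the ring opens, and C7-C5 rises to a double bond. The product is an open chain with no formal charges anywhere. New in it is the double bond between C5 and C7, drawn trans: the hydroxyl group on C7 stands across that bond from the former ring carbon on C5, and each of the two carbons bears one hydrogen. N3 now has two neighbours, the methylene carbon through its double bond and the former ring carbon through a single bond. In this class one molecule passes through the saddle point; level, geometries and harmonic frequencies: B3LYP-D3(BJ)/def2-SVP; an ideal gas, 298.15 K, 1 atm; barriers count from the minimum at the reactant end of the path. To reach a free energy of activation the electronic barrier is corrected for zero-point energy, for thermal enthalpy and, through minus the temperature times its change, for entropy. The electronic barrier of this step, 4.4 kcal/mol, becomes 4.1 kcal/mol in free energy: the correction amounts to -0.3 kcal/mol. Four in five of 74 counted steps of the class show a correction from -1.6 kcal/mol to -0.5 kcal/mol, median -1.0 kcal/mol; this step's correction lies over that range. On a further step of the class take 1.0 kcal/mol off the electronic barrier and keep a margin of 0.6 kcal/mol: that held in at least four of five counted steps. Here: 4.4 kcal/mol less 1.0 kcal/mol leaves 3.4 kcal/mol, against 4.1 kcal/mol computed: 0.7 kcal/mol apart, outside the margin.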